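`[N-:6]=[N+:7]=[O:8].C1CC1[CH:1]=[CH2:2]>>C1CC1[C@@H:1]1[O:8][N:7]=[N:6][CH2:2]1`

`[N-:6]=[N+:7]=[O:8].COB(OC)[CH:1]=[CH2:2]>>COB(OC)[C@@H:1]1[O:8][N:7]=[N:6][CH2:2]1`

Each of the two reactions drawn here, read from left to right, is a 1,3-dipolar cycloaddition of nitrous oxide to an alkene.

Both reactions share the same three-atom partner, nitrous oxide, drawn as the chain N6, N7, O8 with a formal negative charge on N6 and a formal positive charge on N7. Both also share a terminal carbon-carbon double bond, C1-C2, in which C2 is a methylene end and C1 carries one hydrogen and one substituent. Two bonds form in each reaction: O8-C1 and N6-C2. O8-N7 drops to a single bond, and C1-C2 drops to a single bond. In the cyclopropyl member the substituent on C1 is a three-membered carbon ring, joined through one of its ring carbons. In the dimethoxyboryl member it is a boron atom bearing two methoxy groups, joined through boron. This group is the one change between the members, and it sits directly on a reacting atom: C1, where O8-C1 forms. Each product is a five-membered ring of C1, O8, N7, N6 and C2 that contains a nitrogen-nitrogen double bond and carries no formal charges. The group stands on C1, the ring carbon bonded to O8, and C2 is a methylene linking C1 to N6.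

The barriers are told at B3LYP-D3(BJ)/def2-SVP, in the gas phase, all of them; two barriers that lie 1.0 kcal/mol or less apart count as too close to call; both members' barriers are counted from the separated molecules; the geometries come from B3LYP-D3(BJ)/def2-SVP for both kinds of energy, the harmonic frequencies from the same level; a free energy here means 298.15 K and an ideal gas at 1 atm for every molecule; two freely moving molecules have become one body at the saddle point, which trades translation and rotation for vibration, and the free energy counts this trade where the electronic energy does not. For the cyclopropyl member the barrier in electronic energy is 22.4 kcal/mol, for the dimethoxyboryl member it is 20.1 kcal/mol; between the two lies a gap of 2.3 kcal/mol, the dimethoxyboryl member being the lower. The barriers in free energy are 34.0 kcal/mol for the cyclopropyl member and 32.2 kcal/mol for the dimethoxyboryl member; between the two lies a gap of 1.8 kcal/mol, the dimethoxyboryl member being the lower. The change from electronic energy to free energy moves the cyclopropyl member's barrier by +11.6 kcal/mol and the dimethoxyboryl member's by +12.1 kcal/mol: the gap (the dimethoxyboryl member's barrier less the cyclopropyl member's) goes from -2.3 kcal/mol to -1.8 kcal/mol and so moves by 0.5 kcal/mol. Across 107 counted pairs of 124 reactions in this class, the same change of the kind of energy moves a barrier by 12.0 kcal/mol in the median and a pair's gap by 0.3 kcal/mol, sizes without sign; eight of ten gaps move by 0.7 kcal/mol or less; where the gap is called in electronic energy, in 56 pairs, the order holds in free energy in 50, turns in none and is too close to call in 6; this pair is among those counted. If a further pair of this class is in question, the gap in electronic energy stands for the gap in free energy, give or take 0.7 kcal/mol in eight cases of ten; the barriers themselves move at least twice as far: 12.0 kcal/mol in the median against 0.3 kcal/mol; these numbers are on the change of the kind of energy alone, not on how true the harmonic treatment is. With 0.5 kcal/mol, the move of this pair's gap lies within the 0.7 kcal/mol that eight of ten keep; the dimethoxyboryl member has the lower barrier in electronic energy and in free energy alike: the order holds.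

How often such an estimate holds was counted on some computed cases of the class; for further cases it may hold less often.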